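Before trusting any barrier, look at what is drawn. In `[H]/[N:4]=[CH:9]/[C:5](C)=[CH:1]/N` the chain runs N4, C9, C5, C1. N4 is an imine nitrogen that carries one hydrogen, C9 carries one hydrogen, C5 carries a methyl group, and C1 carries a hydrogen and an amino group. In the product `C[C:5]1=[CH:9][NH:4][CH:1]1N` the two ends of that chain are joined.

What has to change for that? C1-N4 forms, and the drawn product has a four-membered ring. C5-C1 drops to a single bond. C5-C9 rises to a double bond. C9-N4 drops to a single bond. The methyl group stays on C5 and the amino group stays on C1, now next to the ring nitrogen. At the saddle point the reacting atoms form a ring of four atoms.

The saddle point and the minima on both sides of it were optimised at B3LYP-D3(BJ)/def2-SVP; each further level is a single point on those structures. Two things are open. How high is the climb to the saddle point? And how does the answer depend on the level that is asked?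

A convention is needed before any energy is quoted: what follows is electronic energy at B3LYP-D3(BJ)/def2-SVP in the gas phase wherever nothing else is named, with each barrier counted from the minimum at the reactant end of the path.

Taking the geometry's own level and then the others in turn, the barrier in electronic energy above the minimum at the reactant end of the path in the gas phase, always with the saddle point and the minima on both sides as optimised at B3LYP-D3(BJ)/def2-SVP, comes to 37.0 kcal/mol at B3LYP-D3(BJ)/def2-SVP, 36.8 kcal/mol at B3LYP/def2-SVP and 37.9 kcal/mol at M06-2X/def2-TZVP.

Where do the two ends of the path stand relative to each other? The geometry's own level yields a reaction energy of 23.0 kcal/mol in electronic energy between the minima at the two ends of the path at B3LYP-D3(BJ)/def2-SVP in the gas phase. With the dispersion term left out, the result is a reaction energy of 22.7 kcal/mol in electronic energy between the minima at the two ends of the path at B3LYP/def2-SVP//B3LYP-D3(BJ)/def2-SVP in the gas phase. The third level returns a reaction energy of 19.9 kcal/mol in electronic energy between the minima at the two ends of the path at M06-2X/def2-TZVP//B3LYP-D3(BJ)/def2-SVP in the gas phase.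

What does the dispersion term alone do to the climb? Here, at B3LYP-D3(BJ)/def2-SVP, in electronic energy, the D3(BJ) dispersion term moves the barrier, counted from the minimum at the reactant end of the path, by 0.2 kcal/mol, which counts as about the same.

And what of the change of level? In the calculation, going from B3LYP-D3(BJ)/def2-SVP to M06-2X/def2-TZVP//B3LYP-D3(BJ)/def2-SVP, in electronic energy in the gas phase, moves the barrier, counted from the minimum at the reactant end of the path, by 0.9 kcal/mol, which counts as about the same.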